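`CC(=O)N/[CH:1]=[CH:7]\[O:4][CH2:9][CH:3]=[CH2:8]`

As drawn, C1 alone among the reacting atoms bears a group other than hydrogen: the acetamido group, attached through its nitrogen. That nitrogen also carries one hydrogen and the acetyl group, whose carbonyl and methyl stand outside the reacting atoms. C1 and C7 each carry one hydrogen and are joined by a double bond, with the nitrogen and O4 drawn cis across it. O4 links C7 to C9, a methylene carbon. C9 is bonded to C3, which carries one hydrogen and is doubly bonded to C8, a methylene end. The reactant, with these labels, is `CC(=O)N/[CH:1]=[CH:7]\[O:4][CH2:9][CH:3]=[CH2:8]`: an ether in which an open chain of six reacting atoms runs C1, C7, O4, C9, C3, C8.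

In the rearrangement, a new bond C1-C8 forms and O4-C9 breaks, in the same step, and the two ends of that chain are joined as the chain is cut at its oxygen. The reacting atoms form a ring of six atoms at the transition state, and its shape is a boat. C7-O4 rises to a double bond, and C9-C3 rises to a double bond. C1-C7 drops to a single bond, and C3-C8 drops to a single bond.

The product, `CC(=O)N[C@@H:1]([CH2:8][CH:3]=[CH2:9])[CH:7]=[O:4]`, is an aldehyde. C7 is its formyl carbon, still attached to C1, with O4 as the carbonyl oxygen. C1 is now a saturated stereocentre that holds hydrogen, the unchanged acetamido group, the formyl group and C8. C8 is a methylene carbon linking C1 to C3, and C3 is doubly bonded to C9, which has become the methylene end of the new allyl chain.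

A card of this reaction's class is counted over 53 reactions that we have computed ourselves, each with a path that joins its two ends; each is, as drawn, a Claisen-type [3,3]-sigmatropic rearrangement of an allyl vinyl or allyl aryl ether, sulfide or amine; all of them are computed here along the path that passes through a boat-shaped saddle point, start from a 1-substituted allyl vinyl ether, and vary in the (Z) group on the end carbon of the vinyl part. At ωB97M-V/def2-TZVP//B3LYP-D3(BJ)/def2-SVP in the gas phase, all energies are electronic; a barrier counts from the minimum at the reactant end of the path. On the card the middle eight tenths of the barriers run from 32.0 kcal/mol to 36.2 kcal/mol, around a median of 32.7 kcal/mol. Tried on its own members, each left out in turn, the median of the others misses the calculated barrier by 1.3 kcal/mol on the mean; 81% of these estimates lie within two kcal/mol. This reaction's own estimate, made without it, is 32.7 kcal/mol. Calculated, the barrier is 34.1 kcal/mol. This barrier lies inside the span in which eight of ten of the card's barriers lie. The estimate is 1.4 kcal/mol too low; this miss is about as large as the card's mean error, 1.3 kcal/mol. At the saddle point, for C1-C8 eight of ten of the card's reactions have 2.45 Å to 2.57 Å, the card estimates 2.51 Å, and the calculation gives 2.60 Å; for O4-C9 eight of ten of the card's reactions have 2.02 Å to 2.11 Å, the card estimates 2.08 Å, and the calculation gives 2.11 Å. By how far its bonds have changed, this is a central transition state.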